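Which bonds change in this step, and what can be carried from it to a further step of its class? The reactant `C[N+:3]([C-:2](Cl)[CH:5]=[CH2:6])=[CH2:1]` has a methyl group on N3, which carries the formal positive charge and is double-bonded to the methylene end C1. N3 is single-bonded to C2, the carbon with the formal negative charge, and C2 bears a chlorine and a vinyl group made of C5 and the methylene end C6. The product is `C[N:3]1[C:2](Cl)=[CH:5][CH2:6][CH2:1]1`. As drawn, from left to right, this step is a 1,5-electrocyclisation of a C-vinyl azomethine ylide. The one new bond is C1-C6, and it closes a five-membered ring of N3, C2, C5, C6 and C1. No bond is lost outright. N3-C1 drops to a single bond, C5-C6 drops to a single bond, and C2-C5 rises to a double bond. The product carries no formal charge on N3 or C2. Its C2 is a doubly bonded ring carbon bearing chlorine, and C1 and C6 are adjacent methylene groups. The energies are electronic, in the gas phase; the two levels differ in how the energy is computed, not in the structures: the geometries are those of B3LYP-D3(BJ)/def2-SVP; by reaction energy is meant the difference between the reactant and the product, each at its lowest located minimum. From M06-2X/def2-TZVP to ωB97M-V/def2-TZVP this step's reaction energy goes from -41.0 kcal/mol to -45.3 kcal/mol: a shift of -4.3 kcal/mol. In this class, with 124 steps counted, the shift has its median at -3.5 kcal/mol; -4.4 kcal/mol to -2.1 kcal/mol holds eight of ten; this step, one of those counted, lies inside that span. With a further step of this class in hand, its reaction energy at M06-2X/def2-TZVP less 3.5 kcal/mol stands for the one at ωB97M-V/def2-TZVP, usually to within 1.4 kcal/mol, as far as that span reaches from the median; such a margin covers the move from one level to the other and says nothing of the error left at the second. Applied to this step, the rule turns -41.0 kcal/mol into -44.5 kcal/mol (less 3.5 kcal/mol); the calculation at ωB97M-V/def2-TZVP has -45.3 kcal/mol; the two values lie 0.8 kcal/mol apart, inside the margin.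

How often such an estimate holds was counted on some computed cases of the class; for further cases it may hold less often.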